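Take the reaction as drawn: `C(F)(c1cc(cc(c1)Cl)N1C[C@H](CC1)O[CH2:9])(F)F.O=C(OC)[CH:8]=[CH2:7]>>N1(c2cc(Cl)cc(C(F)(F)F)c2)CC[C@H](O[CH2:9][CH2:7][CH:8]C(=O)OC)C1`. In the substrate, C9 is a methylene carbon with an open valence, and its one neighbour other than hydrogen is the ether oxygen. That oxygen sits on a carbon of a five-membered ring, and the ring nitrogen carries an aryl ring with a chlorine and a trifluoromethyl group. In the methyl acrylate, C7 is the methylene end of the alkene, bearing only two hydrogens, and C8 carries the methyl ester group.

Reading across the arrow, C9-C7 is the new bond, and C7-C8 becomes a single bond. Nothing breaks as drawn. In the product the open valence stands on C8, next to the ester group. In kind, the step is an addition of a carbon radical to an alkene with an acceptor group.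

How close are C9 and C7 at the transition state, and how much has the alkene bond stretched there? The methyl acrylate on the reactant side has C7-C8 measuring 1.33 Å at the start of the path. The transition state shows C9-C7 of length 2.33 Å at the saddle and a C7-C8 distance of 1.35 Å at the saddle. The product has a C9-C7 length of 1.54 Å at the path's product end and a C7-C8 distance of 1.48 Å at the path's product end.

With the ester group on C8 and the ether oxygen on C9, what does the addition cost, and how far down does the step land? On the energies, values are gas-phase free energy (1 atm, 298 K, low modes after Grimme), counted from the partners' complex. Energies and geometries were obtained with a neural network potential, OrbMol v2. In the calculation the addition faces an 8.3 kcal/mol barrier. The calculation then gives the step a -18.1 kcal/mol reaction energy between the minima at either end. The start is one located arrangement of the partners, in one conformer, which need not be the lowest. The potential approximates ωB97M-V in def2-TZVPD.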